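Bonds to make and break, named by label, have to come off this drawing: `C[C:3](/[CH:9]=[N:1]/c1ccncc1)=[N+:2]=[N-:4]>>C[c:3]1[cH:9][n:1](-c2ccncc2)[n:4][n:2]1`. The step drawn here, read from left to right, is a ring closure of an alpha-diazoimine to a 1,2,3-triazole. New on the product side is N1-N4, a single new connection, between the imine nitrogen and the terminal nitrogen of the diazo group. No connection between two atoms is gone outright; the other changes in the drawing are changes of bond type between atoms already joined. The left side is an open chain: N2 and N4 make up the diazo group on C3, with the formal plus on N2 and the formal minus on N4, while C9 and N1 make up the imine, attached to the diazo carbon through C9-C3. The triazole on the right is one uncharged molecule whose five-membered ring holds three nitrogens and two carbons, and neither formal charge is left in it. The chain N4, N2, C3, C9, N1 closes on itself through the new bond. C9-C3 rises to a double bond, and N1-C9 and N2-C3 each drop to a single bond. N1 turns from a two-connected imine nitrogen into a three-connected ring nitrogen, and N4 from a chain end into a ring member with two bonded neighbours. C3 carries a methyl group, C9 one hydrogen, and N1 a pyridine ring, attached through the carbon para to the pyridine nitrogen. Each reaction energy is the difference between the minima at the two ends of the path: what the product side has, less what the reactant side has; throughout this class one molecule becomes another; energies, geometries and harmonic frequencies alike come from B3LYP-D3(BJ)/def2-SVP, gas phase. For this step the calculation gives a reaction energy of -19.8 kcal/mol in electronic energy and of -17.8 kcal/mol with zero-point energy: its correction is +2.0 kcal/mol. The correction is a change in zero-point energy, the energy that every vibration keeps even at absolute zero: no molecule is gained or lost here, so the correction reflects stiffer or softer vibrations, not more or fewer of them. Across all classes, over 550 computed steps in which one molecule becomes another (none larger than 23 non-hydrogen atoms), the corrections centre on a median of +0.3 kcal/mol, with four in five between -1.0 kcal/mol and +2.1 kcal/mol; where no class is known, nothing is added to the electronic reaction energy; keep a margin of 1.8 kcal/mol. Among 38 counted steps of this class the median correction is +2.0 kcal/mol; +2.0 kcal/mol to +2.2 kcal/mol holds four in five; the step told here stands at the lower end of that range. The class's rule gives a further step's reaction energy with zero-point energy as its electronic reaction energy plus 2.0 kcal/mol, give or take 0.2 kcal/mol, that range's farthest reach from its median; a margin here is on the correction alone, not on the reaction energy's own accuracy. Here the rule by the count of molecules leaves -19.8 kcal/mol as it stands, and the calculation gives -17.8 kcal/mol: a gap of 2.0 kcal/mol, outside that rule's margin of 1.8 kcal/mol. The class's rule on this step: -19.8 kcal/mol plus 2.0 kcal/mol gives -17.8 kcal/mol, which is the computed value to the tenth; the nearer estimate is the class's.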